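I start with what is drawn. The reactant is `Fc1ccc([C@H:3]([CH2:8][CH:1]=[CH2:4])[CH:9]=[CH2:5])cc1`. C3 is a saturated carbon, and it carries the para-fluorophenyl ring, the vinyl group C9 and C5, and the methylene C8. C8 leads on to the other vinyl group, C1 and C4. That gives me six carbons in a row, with a double bond at each end.

Now I close the loop. C4-C5 forms between the two terminal methylene carbons. C8-C3 breaks. C1-C8 rises to a double bond and C3-C9 rises to a double bond. C4-C1 drops to a single bond and C9-C5 drops to a single bond. The reacting atoms form a ring of six atoms at the transition state, and its shape is a chair. The product is `Fc1ccc(/[CH:3]=[CH:9]/[CH2:5][CH2:4][CH:1]=[CH2:8])cc1`. In it the carbon C3 is part of a double bond next to the aryl group.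

What would one expect from this alone? The forecaster reasoned that the aryl ring would be out of conjugation in the reactant and conjugated with the new double bond in the product. It reasoned that the new alkene would also profit from being disubstituted, so that the reaction should release energy clearly. The fluorine was expected to change the outcome only mildly. For the barrier, the forecaster reasoned that the aryl group on an end of the breaking bond would delocalise developing radical or charge character. It thought that the coming conjugation would already be felt at the saddle point, so the climb should come out below that of the unsubstituted parent.

Now I need energies, and a convention for them: the level is ωB97M-V/def2-TZVP//B3LYP-D3(BJ)/def2-SVP in the gas phase and the energies are given in electronic energy, unless something else is named; a barrier is counted from the reactant at its lowest located minimum. For this chair the calculation finds a barrier in electronic energy above the reactant at its lowest located minimum at ωB97M-V/def2-TZVP//B3LYP-D3(BJ)/def2-SVP in the gas phase that comes to 35.6 kcal/mol. The blind forecast of 28.0 kcal/mol for the barrier in electronic energy above the reactant at its lowest located minimum at ωB97M-V/def2-TZVP//B3LYP-D3(BJ)/def2-SVP in the gas phase came out 7.6 kcal/mol too low. On the reaction energy, the blind forecast of -11.0 kcal/mol for the reaction energy in electronic energy between the separate, relaxed molecules of the two sides at ωB97M-V/def2-TZVP//B3LYP-D3(BJ)/def2-SVP in the gas phase came out 7.5 kcal/mol too low.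

That was the bare electronic number. I go on through the kinds of energy. Zero-point energy is the vibrational energy that a molecule keeps even in its lowest vibrational state. As the next kind, going from electronic energy to electronic energy with zero-point energy at B3LYP-D3(BJ)/def2-SVP in the gas phase moves the barrier, counted from the reactant at its lowest located minimum, by 0.7 kcal/mol, which counts as about the same. For the thermal step, going from electronic energy to enthalpy at B3LYP-D3(BJ)/def2-SVP in the gas phase lowers the barrier, counted from the reactant at its lowest located minimum, by 1.4 kcal/mol. The harmonic treatment then yields a barrier in free energy (harmonic, 1 atm) above the reactant at its lowest located minimum at ωB97M-V/def2-TZVP//B3LYP-D3(BJ)/def2-SVP in the gas phase that comes to 36.6 kcal/mol. With the low modes handled the other way, going from electronic energy to free energy (low modes after Grimme, 1 atm) at B3LYP-D3(BJ)/def2-SVP in the gas phase moves the barrier, counted from the reactant at its lowest located minimum, by 0.4 kcal/mol, which counts as about the same. At the other standard state I get a barrier in free energy (low modes after Grimme, 1 M) above the reactant at its lowest located minimum at ωB97M-V/def2-TZVP//B3LYP-D3(BJ)/def2-SVP in the gas phase that comes to 35.9 kcal/mol.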